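A: The bond that has to break in `C[Si](C)(C)[C@@H:4]1[C:2](=O)[CH:9]=[C:1]1OC(F)(F)F>>C[Si](C)(C)/[CH:4]=[C:1](\OC(F)(F)F)[CH:9]=[C:2]=O` is C2-C4. No new bond forms between atoms that start apart; the other three changes fall on bonds already present.

B: Which three?

A: C2-C9 rises to a double bond. C1-C4 rises to a double bond. C9-C1 drops to a single bond.

B: And which atom carries what?

A: C4 bears the trimethylsilyl group and one hydrogen, C1 bears the trifluoromethoxy group, and C2 carries the carbonyl oxygen. C1, C9, C2 and C4 make up the four-membered ring of the reactant. On the right-hand side the chain runs from C4 through C1 and C9 to C2, and C2 keeps its oxygen.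

B: So what do we call the step?

A: As drawn, from left to right, this step is an electrocyclic ring opening of a cyclobutenone to a vinylketene.

B: Where do the structures come from?

A: The saddle point and the minima on both sides were optimised at B3LYP-D3(BJ)/def2-SVP in the gas phase. Every other level is a single point on those geometries.

B: Then three questions are open. How high is the saddle point above the ring? Does the open chain end below or above the ring in energy? And how far do these numbers differ from level to level?

A: Energies are given in electronic energy at B3LYP-D3(BJ)/def2-SVP in the gas phase, unless something else is named, and a barrier is counted from the reactant at its lowest located minimum. Passing the saddle point takes a 21.8 kcal/mol barrier in electronic energy above the reactant at its lowest located minimum at B3LYP-D3(BJ)/def2-SVP in the gas phase. The two sides come out with a -2.5 kcal/mol reaction energy in electronic energy between the separate, relaxed molecules of the two sides at B3LYP-D3(BJ)/def2-SVP in the gas phase.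

B: Now another basis set on those geometries. What does B3LYP-D3(BJ)/6-31G(d) give?

A: That single point gives a 21.7 kcal/mol barrier in electronic energy above the reactant at its lowest located minimum at B3LYP-D3(BJ)/6-31G(d)//B3LYP-D3(BJ)/def2-SVP in the gas phase. For the two sides it has a -2.1 kcal/mol reaction energy in electronic energy between the separate, relaxed molecules of the two sides at B3LYP-D3(BJ)/6-31G(d)//B3LYP-D3(BJ)/def2-SVP in the gas phase.

B: And the shift against the level of the geometry?

A: Set against B3LYP-D3(BJ)/def2-SVP, B3LYP-D3(BJ)/6-31G(d)//B3LYP-D3(BJ)/def2-SVP moves the barrier, counted from the reactant at its lowest located minimum, by 0.1 kcal/mol, which counts as about the same, both in electronic energy in the gas phase.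

B: What does ωB97X-D/def2-TZVP give for the saddle point and for the two sides?

A: The saddle point comes out with a 26.0 kcal/mol barrier in electronic energy above the reactant at its lowest located minimum at ωB97X-D/def2-TZVP//B3LYP-D3(BJ)/def2-SVP in the gas phase. The two sides have a 1.9 kcal/mol reaction energy in electronic energy between the separate, relaxed molecules of the two sides at ωB97X-D/def2-TZVP//B3LYP-D3(BJ)/def2-SVP in the gas phase.

B: And its shift?

A: Set against B3LYP-D3(BJ)/def2-SVP, ωB97X-D/def2-TZVP//B3LYP-D3(BJ)/def2-SVP raises the barrier, counted from the reactant at its lowest located minimum, by 4.2 kcal/mol, both in electronic energy in the gas phase.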